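The forecaster could see the structures and which bonds change, and it could see no number of the calculation. What it had was this drawing: `n1c(SCCC)n[c:8](c2N[C@@H](N(c21)CC1CCCCC1)C(=O)N1CCN(C)CC1)[Cl:3].C1C[NH:6]CC1>>c12N[C@H](C(=O)N3CCN(CC3)C)N(CC3CCCCC3)c2nc(n[c:8]1[NH+:6]1CCCC1)SCCC.[Cl-:3]`. The substrate holds a six-membered ring with two nitrogens. Cl3 sits on C8 of that ring, and N6 of the pyrrolidine carries one hydrogen. C8-N6 forms and C8-Cl3 breaks, with a formal positive charge on N6 of the product and chloride as the second product. As drawn, the step is an attack by a neutral amine at a chlorine-bearing heteroaryl carbon.

What has to be known? How large is the barrier, and how long are the two changing bonds at the transition state? The forecaster reasoned that neutral partners would have to create an ammonium centre and a chloride ion with no base present. It thought that only the attraction between the two developing charges would offset that cost in the gas phase. The forecaster expected the fused five-membered ring and its two amino nitrogens to make C8 less electrophilic. It concluded that both effects would raise the barrier. The forecaster reasoned that the bond to N6 would have to be largely formed before the ring could push out chloride. It expected C8-N6 to be close to a finished bond and C8-Cl3 to be clearly stretched, with considerable ionic character.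

What can test these claims? The source of the energies and coordinates is a neural network potential named OrbMol v2. Barriers start from the isolated molecules, in gas-phase electronic energy. How high is the climb? The calculation shows a barrier that comes to 16.9 kcal/mol. The blind guess of 33.0 kcal/mol for the barrier lies 16.1 kcal/mol over the calculated value. The path was followed from one initial conformer.

Does charge pass between the two molecules? GFN2-xTB gave the Wiberg bond orders and the charges. At this saddle point, the substrate has taken up electron density at the transition state, and the pyrrolidine has given up electron density at the transition state. How much bonding does each changing bond carry there? The computed structure has a bond order of 0.52 for C8-N6 at the saddle and a bond order of 0.76 for C8-Cl3.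

Lengths are the next thing to check, and each needs a reference. Take the bond to chlorine. The reactant has C8-Cl3 measuring 1.73 Å at the path's start, and the saddle point has a C8-Cl3 separation of 1.89 Å at the saddle point. The guess of 2.30 Å for C8-Cl3 is 0.41 Å longer than the calculated value. What of the new bond? The product has a C8-N6 distance of 1.46 Å at the product end, and the optimised saddle point shows a C8-N6 length of 1.78 Å in the transition structure. The forecast of 1.70 Å for C8-N6 is 0.08 Å shorter than the calculated value. The potential was trained to match ωB97M-V/def2-TZVPD. The energy of the saddle point was lowered by three tenths of a kcal/mol, to agree with DFT on steps of this kind.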